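`COC(=O)c1cccc([C:6]#[N+:2][S-:5])c1.[CH2:9]=[CH2:1]>>COC(=O)c1cccc([C:6]2=[N:2][S:5][CH2:1][CH2:9]2)c1`

`O=C(c1cccc([C:6]#[N+:2][S-:5])c1)C(F)(F)F.[CH2:9]=[CH2:1]>>O=C(c1cccc([C:6]2=[N:2][S:5][CH2:1][CH2:9]2)c1)C(F)(F)F`

The pair shown is made of two reactions of a single class: from left to right as drawn, a 1,3-dipolar cycloaddition of a nitrile sulfide to an alkene each time.

Both the methoxycarbonyl member and the trifluoroacetyl member use the same alkene, ethene, with carbons C1 and C9, and the same reactive end on the other molecule. That end is a nitrile sulfide unit: C6 is triple-bonded to N2, which carries a formal plus charge and is bonded to S5, which carries a formal minus charge. C6 is attached directly to a benzene ring. The left-hand side of each reaction is these two separate molecules. The right-hand side is one molecule, with a new ring attached to the benzene ring where the nitrile sulfide unit stood. This new ring has five members: three carbons, one nitrogen and one sulfur. Two bonds form, the same two in both reactions: C6-C9 forms and S5-C1 forms. C9-C1 drops to a single bond. C6-N2 is drawn triple on the left and double on the right, and the formal charges on N2 and S5 are gone. The one group that changes is the other substituent on the benzene ring: methoxycarbonyl in one member, trifluoroacetyl in the other. Each is attached through its carbonyl carbon, which bears a methoxy group in the first case and a trifluoromethyl group in the second. On both sides of each reaction, this group stands meta to the ring carbon that carries C6. It is therefore further off, neither on nor next to an atom whose bonds change.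

Lower means further towards the negative; at 1.0 kcal/mol or less apart, two reaction energies are too close to call; one definition serves both members: right-hand side less left-hand side, taken between the separate, relaxed molecules of the two sides; only the level changes; the reaction energies stay electronic and in the gas phase; the same structures, those optimised at B3LYP-D3(BJ)/def2-SVP, are used at both levels.

The reaction energies at B3LYP/def2-SVP are -40.1 kcal/mol (the methoxycarbonyl member) and -41.2 kcal/mol (the trifluoroacetyl member); the difference comes to 1.1 kcal/mol, and the lower value belongs to the trifluoroacetyl member.

At B3LYP-D3(BJ)/def2-SVP, -46.9 kcal/mol is computed as the reaction energy of the methoxycarbonyl member, -48.1 kcal/mol as that of the trifluoroacetyl member, so that the trifluoroacetyl member lies 1.2 kcal/mol lower.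

The difference, the trifluoroacetyl member's reaction energy less the methoxycarbonyl member's, is itself a reaction energy: that of a formal exchange, the trifluoroacetyl member's reaction run forwards and the methoxycarbonyl member's run backwards.

On going from B3LYP/def2-SVP to B3LYP-D3(BJ)/def2-SVP the reaction energy of the methoxycarbonyl member shifts by -6.8 kcal/mol, the one of the trifluoroacetyl member by -6.9 kcal/mol; with its sign, the difference is -1.1 kcal/mol before and -1.2 kcal/mol after the change, 0.1 kcal/mol apart.

For this class the count runs over 1,131 pairs, which draw on 621 reactions: a pair's difference changes by a median of 0.9 kcal/mol, against 10.1 kcal/mol for a reaction energy alone, both as sizes; in eight pairs out of ten the change is 1.9 kcal/mol or less; 879 pairs can be ranked at B3LYP/def2-SVP, and at B3LYP-D3(BJ)/def2-SVP the ranking is unchanged in 792, reversed in 6 and lost, as too close, in 81; that count includes this pair.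

For a pair of the class that was not counted, take the difference at B3LYP-D3(BJ)/def2-SVP to be its value at B3LYP/def2-SVP: within 1.9 kcal/mol of that value eight times out of ten; of the 879 ranked pairs the ranking survives in 792; one reaction energy alone shifts by 10.1 kcal/mol in the median, at least double the 0.9 kcal/mol of a difference; whether either level is right in itself, these counts do not say.

Carried over unchanged, this pair's difference would be off by 0.1 kcal/mol, within the 1.9 kcal/mol allowed; the ranking is the same both times: the trifluoroacetyl member lies lower at B3LYP/def2-SVP and at B3LYP-D3(BJ)/def2-SVP.

How often such an estimate holds was counted on some computed cases of the class; for further cases it may hold less often.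

With the geometries unchanged, a better level, ωB97M-V/def2-TZVP, gives reaction energies of -54.3 kcal/mol for the methoxycarbonyl member and -55.8 kcal/mol for the trifluoroacetyl member.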